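`N#CC[N:5]=[N+:8]=[N-:9].C/[CH:1]=[CH:3]/C#N`

The azide carries a cyanomethyl group on N5, and the alkene carries a methyl group on C1 and a cyano group on C3: `N#CC[N:5]=[N+:8]=[N-:9].C/[CH:1]=[CH:3]/C#N>>C[C@@H:1]1[N:5](CC#N)[N:8]=[N:9][C@H:3]1C#N`.

As drawn, from left to right, this step is a 1,3-dipolar cycloaddition of an azide to an alkene.

What are the two molecules on the left? One is a chain of three nitrogens, N5, N8 and N9, with N5 bonded to the methylene carbon of the cyanomethyl group. N8 bears a formal positive charge and N9 a formal negative charge. The other is an open-chain alkene with a hydrogen on each of C1 and C3, and its methyl and cyano groups are drawn trans across the double bond.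

What stands on the right? There is one molecule, a five-membered ring of C1, N5, N8, N9 and C3, and it bears no formal charges.

Which bonds are new, and which are gone? N5-C1 is a new bond, and N9-C3 is a new bond. N5-N8 drops to a single bond, and C1-C3 drops to a single bond.

What sits at the reacting atoms in the product? N5 is bonded to three atoms: N8, C1 and the methylene carbon. N9 carries no substituent and is bonded to N8 and C3 alone. C1 and C3 each bear one hydrogen and are drawn as stereocentres.

Both levels are run on one set of geometries, from B3LYP-D3(BJ)/def2-SVP; each reaction energy is taken between the separate, relaxed molecules of the two sides; the energies are electronic, in the gas phase.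

This step's reaction energy reads -23.4 kcal/mol at B3LYP-D3(BJ)/def2-SVP and -17.0 kcal/mol at B3LYP-D3(BJ)/def2-TZVP: a shift of +6.4 kcal/mol.

For this class (636 counted steps), the median shift is +6.8 kcal/mol, with eight of ten between +6.1 kcal/mol and +8.1 kcal/mol; this step, one of those counted, lies inside that span.

Given a further step of the class, the estimate of the reaction energy at B3LYP-D3(BJ)/def2-TZVP is the value at B3LYP-D3(BJ)/def2-SVP plus 6.8 kcal/mol, give or take 1.3 kcal/mol, as far as that span reaches from the median; the margin tells how well the one level can stand in for the other in this class, not how accurate either is.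

Worked on this step, -23.4 kcal/mol plus 6.8 kcal/mol makes -16.6 kcal/mol; the value computed at B3LYP-D3(BJ)/def2-TZVP is -17.0 kcal/mol; the difference, 0.4 kcal/mol, is inside the margin. This step's reaction energy is better taken from ωB97M-V/def2-TZVP, which on the same geometries gives -27.2 kcal/mol.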